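The ring in which the bonds change has five atoms, and the drawn reaction shows which ones: `c1ccc([N+:7](=[CH2:4])[O-:3])cc1.OC[C:6]#[CH:8]>>OC[C:6]1=[CH:8][O:3][N:7](c2ccccc2)[CH2:4]1`. On the left, O3, N7 and C4 form a chain in one molecule, with a formal positive charge on N7, a formal negative charge on O3 and a phenyl ring on N7. C6 and C8 are the two carbons of the triple bond in the other molecule, and C6 carries the hydroxymethyl group. The step drawn here, read from left to right, is a 1,3-dipolar cycloaddition of a nitrone to an alkyne. Two bonds form, C4-C6 and O3-C8. C4-N7 drops to a single bond, and C6-C8 is drawn triple on the left and double on the right.

A sceptic stops here and asks what the single word "barrier" has to specify. How high does the saddle point stand? Above which starting point? By which method, and does the answer stay put when the method changes?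

An energy needs its convention stated, so that comes next: unless something else is named, an energy here is an electronic energy at ωB97M-V/def2-TZVP on geometries from B3LYP-D3(BJ)/def2-SVP in the gas phase and a barrier is counted from the separated molecules. For the saddle point between these two molecules, the calculation finds a 9.0 kcal/mol barrier at ωB97M-V/def2-TZVP//B3LYP-D3(BJ)/def2-SVP in the gas phase, in electronic energy, above the separated molecules.

That number rests on one choice of zero. Once the two partners meet, they form a complex at the reactant end of the path, and that minimum is a starting point of its own. The same saddle point then carries a 16.2 kcal/mol barrier at ωB97M-V/def2-TZVP//B3LYP-D3(BJ)/def2-SVP in the gas phase, in electronic energy, above the complex of the two partners. How far apart do the two zeros lie on the geometries' own method? Counted from the complex of the two partners the barrier in electronic energy at B3LYP-D3(BJ)/def2-SVP in the gas phase is 9.6 kcal/mol higher than counted from the separated molecules. One caution: in a basis of this size each partner borrows the other's basis functions once the two are close, which lowers the complex and the transition state by a few kcal/mol against the separated molecules (basis-set superposition).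

The method is the next thing to pin down. The geometries can stay as they are while the energy is evaluated anew, so what does each method report for the same three structures? On the geometries optimised at B3LYP-D3(BJ)/def2-SVP, the saddle point's and those of the minima on both sides, the barrier in electronic energy above the separated molecules in the gas phase comes to 3.1 kcal/mol at B3LYP-D3(BJ)/def2-SVP, 8.3 kcal/mol at M06-2X/6-311+G(d,p), 6.3 kcal/mol at PBE0-D3(BJ)/def2-TZVP, 9.6 kcal/mol at ωB97X-D/6-311+G(d,p) and 9.0 kcal/mol at ωB97M-V/def2-TZVP.

How far does each of the newer evaluations stand from the method that made the geometries? Take them one at a time. With B3LYP-D3(BJ)/def2-SVP as the reference, M06-2X/6-311+G(d,p)//B3LYP-D3(BJ)/def2-SVP gives a barrier, counted from the separated molecules, that is 5.2 kcal/mol higher, in electronic energy in the gas phase. The next comparison keeps the same reference: with B3LYP-D3(BJ)/def2-SVP as the reference, PBE0-D3(BJ)/def2-TZVP//B3LYP-D3(BJ)/def2-SVP gives a barrier, counted from the separated molecules, that is 3.2 kcal/mol higher, in electronic energy in the gas phase. And the third: with B3LYP-D3(BJ)/def2-SVP as the reference, ωB97X-D/6-311+G(d,p)//B3LYP-D3(BJ)/def2-SVP gives a barrier, counted from the separated molecules, that is 6.5 kcal/mol higher, in electronic energy in the gas phase.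

Where does the step lead? It ends in `OC[C:6]1=[CH:8][O:3][N:7](c2ccccc2)[CH2:4]1`, whose drawn five-membered ring holds O3, N7, C4, C6 and C8. The geometry method reports a reaction energy of -46.8 kcal/mol at B3LYP-D3(BJ)/def2-SVP in the gas phase, in electronic energy, between the minima at the two ends of the path. The home method reports a reaction energy of -47.2 kcal/mol at ωB97M-V/def2-TZVP//B3LYP-D3(BJ)/def2-SVP in the gas phase, in electronic energy, between the minima at the two ends of the path.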